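The bonds to be made and broken go by their atom labels in this drawing: `c1coc([C@@H:3]([CH3:4])[O:6][CH:9]=[O:7])c1>>c1coc([CH:3]=[CH2:4])c1.[O:6]=[CH:9][OH:7]`. The step drawn here, read from left to right, is an ester pyrolysis (syn elimination of an acid from a carboxylic or carbonic ester). H4-O7 is the new bond on the product side, and H4-C4 and C3-O6 are gone. H4 passes from C4 to O7. C4-C3 rises to a double bond. O6-C9 rises to a double bond, and C9-O7 drops to a single bond. The left side holds one molecule, a formate ester: C9 carries one hydrogen, a double bond to O7 and a single bond to O6. O6 links C9 to C3. C3 carries one hydrogen, the methyl carbon C4 and a furan ring, and it is a stereocentre. The furan is a five-membered ring with one oxygen, and C3 is bonded to the ring carbon next to that oxygen. H4 is one of the three hydrogens on C4. The right side holds two molecules. One is vinylfuran, in which C3 and C4 are the vinyl group and the stereocentre is gone. The other is formic acid, with O6 as its carbonyl oxygen and O7 as its hydroxyl oxygen, which carries H4. The energies are electronic, in the gas phase; one set of geometries, optimised at B3LYP-D3(BJ)/def2-SVP, serves both levels; by reaction energy is meant the difference between the separate, relaxed molecules of the two sides. From B3LYP-D3(BJ)/def2-SVP to B3LYP-D3(BJ)/def2-TZVP this step's reaction energy goes from 17.2 kcal/mol to 12.3 kcal/mol; the shift is -4.9 kcal/mol. In this class, with 220 steps counted, the median shift is -5.3 kcal/mol and eight of ten fall between -6.3 kcal/mol and -4.7 kcal/mol; this step, one of those counted, lies inside that span. For a further step of this class, the estimate of the reaction energy at B3LYP-D3(BJ)/def2-TZVP is the value at B3LYP-D3(BJ)/def2-SVP less 5.3 kcal/mol; the margin is 1.0 kcal/mol, that span's farthest reach from its median; it is the shift's spread that the margin measures: how near either level comes to the true value is another matter. This step by the rule: 17.2 kcal/mol less 5.3 kcal/mol comes to 11.9 kcal/mol, where B3LYP-D3(BJ)/def2-TZVP gives 12.3 kcal/mol, a gap of 0.4 kcal/mol, inside the margin.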